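What happens, bond by bond, when this molecule passes a proton through a water molecule?

Let us take it slowly, from the structures. Start at the reactant end, with the reaction as drawn: `F/C=[C:1](/[NH2+:9]c1ccc(Cl)cc1)[O-:7].[OH2:8]>>F/C=[C:1](/[NH:9]c1ccc(Cl)cc1)[OH:7].[OH2:8]`. Read the left side atom by atom. C1 carries O7, which has a formal negative charge, and N9, which has a formal positive charge. C1 also has a double bond to a carbon that bears a fluorine atom. N9 holds H9 and a benzene ring with a chlorine atom opposite the nitrogen. The partner is one water molecule, with oxygen O8 and with H8 as one of its hydrogens.

Now read the right side. N9 has lost H9 and carries no charge, O7 carries the former H8 and no charge, and a new water molecule holds the former H9 on O8. The double bond from C1 to the fluorine-bearing carbon is drawn on both sides. The ring and the fluorine atom are drawn alike on both sides too. Comparing the two sides gives the list of changes: H9-O8 and O7-H8 form, H9-N9 and O8-H8 break. So two bonds form and two break, and H9 and H8 are the atoms that change partners. O8 gives up H8 and takes up H9, so it has two hydrogens on both sides.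

The step drawn here, read from left to right, is a proton transfer step of an addition of a nitrogen nucleophile to a heterocumulene (the proton moves in the zwitterion over one relay molecule).

Two conventions apply from here on. What follows is electronic energy at B3LYP-D3(BJ)/ma-def2-SVP (with p functions on hydrogen) in a conductor-like polarizable continuum model of water wherever nothing else is named, with each barrier counted from the complex of the two partners; the geometries were optimised in that medium too. Bond orders are Wiberg bond orders in the IAO basis.

Look at the four bonds around H9 and H8: at 3% of the stretch of the path in which the bonds change the electronic energy at B3LYP-D3(BJ)/ma-def2-SVP (with p functions on hydrogen) in a conductor-like polarizable continuum model of water is 1.3 kcal/mol above the complex of the two partners, with H9-O8 at 1.72 Å (bond order 0.13), O7-H8 at 1.70 Å (0.13), H9-N9 at 1.06 Å (0.75), O8-H8 at 1.00 Å (0.74).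

Where does the transition state lie on this stretch? The transition state lies at 46% of the stretch of the path in which the bonds change. How far have the bond changes come there? Judged by how far the bond changes have come at the transition state, 42% on average (under 40% early, over 60% late), the transition state is central; the per cent of the stretch says where it lies on the way, which is another measure. In the calculation the climb comes out as a barrier of 7.6 kcal/mol in electronic energy above the complex of the two partners at B3LYP-D3(BJ)/ma-def2-SVP (with p functions on hydrogen) in a conductor-like polarizable continuum model of water, next to a barrier of 9.1 kcal/mol in electronic energy above the complex of the two partners at ωB97M-V/def2-TZVP//B3LYP-D3(BJ)/ma-def2-SVP (with p functions on hydrogen) in a conductor-like polarizable continuum model of water.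

Do H9-N9, O7-H8 and O8-H8 change together or one after the other? Along the path H9-N9 and O7-H8 change together, and along the path O7-H8 and O8-H8 change together. As for H9-O8, H9-O8 is half changed at 47% of the stretch of the path in which the bonds change.

For H9 and H8 again, at 95% of the stretch of the path in which the bonds change the electronic energy at B3LYP-D3(BJ)/ma-def2-SVP (with p functions on hydrogen) in a conductor-like polarizable continuum model of water is 7.7 kcal/mol below the complex of the two partners, with H9-O8 at 0.98 Å (bond order 0.77), O7-H8 at 1.00 Å (0.71), H9-N9 at 1.88 Å (0.09), O8-H8 at 1.67 Å (0.14). At 95% of that stretch the path is not yet at its end: the energy there lies 3.6 kcal/mol above the minimum at the product end of the path. The calculation gives a reaction energy in electronic energy between the minima at the two ends of the path at B3LYP-D3(BJ)/ma-def2-SVP (with p functions on hydrogen) in a conductor-like polarizable continuum model of water that comes to -11.3 kcal/mol.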